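In the pyrone `O=c1o[cH:1][cH:5][c:6](-c2ccccc2)[cH:8]1`, C1 is bonded to the ring oxygen and C8 is bonded to the carbonyl carbon. The phenyl group sits on C6, the neighbour of C8. In the alkyne `FC(F)(F)[C:4]#[CH:9]`, C4 carries the trifluoromethyl group and C9 carries a hydrogen. The step as drawn is `O=c1o[cH:1][cH:5][c:6](-c2ccccc2)[cH:8]1.FC(F)(F)[C:4]#[CH:9]>>O=C1O[C@@H:1]2[CH:5]=[C:6](c3ccccc3)[C@H:8]1[C:4](C(F)(F)F)=[CH:9]2`. Two bonds form, C8-C4 and C1-C9. As drawn, from left to right, this step is a Diels-Alder reaction of a 2-pyrone with an alkyne.

From these structures the forecaster mistakenly reasoned that C1 would be the electron-rich terminus of the diene and that C8 would be the comparatively electron-poor one, when in fact the ring oxygen and the carbonyl group make C8 the electron-rich end and C1 the electron-poor one. It expected the acceptor character of the alkyne to fall on C9. From its mistaken view of the diene, the forecaster judged that the best donor-acceptor match would pair C1 with C9. C1-C9 should therefore change before C8-C4. The forecaster reasoned that no solvent would stabilise a separation of charge, so one stage should result. The forecaster expected the barrier to be raised by the poor reactivity of alkynes and by the delocalisation that the pyrone ring would give up; it thought that the trifluoromethyl group and a bound starting complex would keep the barrier in check. The forecaster concluded that the transition state would be central.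

Turning to the calculation, what follows is electronic energy at B3LYP-D3(BJ)/def2-SVP in the gas phase wherever nothing else is named, with each barrier counted from the complex of the two partners. For the bonds, the charges are IAO charges and the bond orders are of Wiberg's kind, in the IAO basis.

Where along the path does the transition state lie? The transition state comes at 41% of the stretch of the path in which the bonds change. The atoms to watch at that saddle point are C8, C4, C1 and C9: at 41% of the stretch of the path in which the bonds change the electronic energy at B3LYP-D3(BJ)/def2-SVP in the gas phase is 23.7 kcal/mol above the complex of the two partners, with C8-C4 at 2.24 Å (bond order 0.31), C1-C9 at 2.26 Å (0.31). In the calculation the climb comes out as a barrier of 26.1 kcal/mol in electronic energy above the complex of the two partners at ωB97M-V/def2-TZVP//B3LYP-D3(BJ)/def2-SVP in the gas phase. The profile itself has a barrier of 23.7 kcal/mol in electronic energy above the complex of the two partners at B3LYP-D3(BJ)/def2-SVP in the gas phase. The blind forecast of 23.0 kcal/mol for the barrier in electronic energy above the complex of the two partners at B3LYP-D3(BJ)/def2-SVP in the gas phase came out 0.7 kcal/mol too low, which counts as a hit. The blind forecast that the transition state would be central does not hold: judged by how far the bond changes have come at the transition state, 31% on average (under 40% early, over 60% late), the transition state is early; the per cent of the stretch says where it lies on the way, which is another measure.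

Do C1-C9 and C8-C4 change one after the other? The blind forecast that C1-C9 would change before C8-C4 along the path does not hold: along the path C1-C9 and C8-C4 change together. Taking each new bond on its own, C8-C4 reaches half of its change at 53% of the stretch of the path in which the bonds change, and C1-C9 reaches half of its change at 53% of that stretch. As to the shape of the path, the blind forecast that the path would run in one stage holds: along the path the bonds change in one stage.

Then, with C8-C4 and C1-C9 still in view, at 74% of the stretch of the path in which the bonds change the electronic energy at B3LYP-D3(BJ)/def2-SVP in the gas phase is 2.9 kcal/mol above the complex of the two partners, with C8-C4 at 1.89 Å (bond order 0.75), C1-C9 at 1.87 Å (0.78). The point at 74% of that stretch is not the path's end: its energy stands 39.6 kcal/mol above the minimum at the product end of the path. The calculation gives a reaction energy in electronic energy between the minima at the two ends of the path at B3LYP-D3(BJ)/def2-SVP in the gas phase that comes to -36.7 kcal/mol.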